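On seeing `NC(=O)[C@H]1CO1` drawn next to `N[C-](O)[C@H]1C=[O+]1`, the forecaster thought of an intramolecular hydrogen shift. The labelled reaction is `N[C:9]([C@@H]1O[CH2:3]1)=[O:4]>>N[C-:9]([C@@H]1[O+]=[CH:3]1)[OH:4]`. H3 leaves the methylene carbon C3 of the three-membered ring and ends on the carbonyl oxygen O4 of the amide group. C3-H3 breaks and O4-H3 forms. The reacting atoms close a ring of five atoms at the transition state: C3, the ring methine carbon, C9, O4 and the hydrogen in flight. As drawn, the product carries a formal negative charge on C9 and a formal positive charge on the ring oxygen, which is now doubly bonded to C3.

The forecaster reasoned that nothing in the reactant would help this transfer. It reasoned that C3 should not be acidic, and that the ring oxygen next to it could not delocalise a negative charge. The negative charge at C9 was expected to be destabilised by the lone pairs of the neighbouring nitrogen and oxygen. The forecaster concluded that the product would be a costly, charge-separated tautomer. From this it inferred that the saddle point should look like the product, with the bond from carbon to hydrogen expected to be largely gone and the bond from oxygen to hydrogen expected to be close to its final length. The forecaster judged that the five-membered arrangement would add only a small intrinsic cost. The barrier was therefore expected to lie somewhat above the energy of the product.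

The geometry comes first in the calculation. At the saddle point it gives O4-H3 at 1.29 Å and C3-H3 at 1.51 Å at the transition state. For reference, the calculation has C3-H3 at 1.10 Å at the reactant end of the path, and O4-H3 at 0.97 Å at the product end of the path. The saddle point carries a single imaginary frequency of 1636i cm-1. Within that mode, O4-H3 makes up 59% of the stretching of the two forming and breaking bonds in the imaginary mode, and C3-H3 makes up 41% of the stretching of the two forming and breaking bonds in the imaginary mode.

How far each bond has gone is a matter of bond orders, and a convention is needed here: bond orders are Wiberg bond orders in the IAO basis and charges are IAO charges, at B3LYP-D3(BJ)/def2-SVP. The calculation gives a C3-H3 bond order of 0.43 at the transition state and an O4-H3 bond order of 0.43. In terms of progress, C3-H3 has made 54% of its change in bond order, and O4-H3 has made 51% of its change in bond order. The carbonyl bond of the amide group takes part as well, and the calculation gives a C9-O4 bond order of 1.35. As for the sequence, along the path C3-H3 and O4-H3 change together, and the path has a single stage.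

The charges describe the hydrogen in flight and its two partners. For H3 the calculation gives a charge of 0.14 e on H3 at the reactant end of the path and a charge of 0.27 e on H3 at the transition state. For C3 it gives a charge of -0.06 e on C3 at the reactant end of the path and a charge of -0.27 e on C3 at the transition state. For O4 it gives a charge of -0.48 e on O4 at the reactant end of the path and a charge of -0.46 e on O4 at the transition state.

The energies need their convention too: unless something else is named, an energy here is an electronic energy at ωB97M-V/def2-TZVP on geometries from B3LYP-D3(BJ)/def2-SVP in the gas phase, and a barrier is counted from the minimum at the reactant end of the path. The calculation gives a barrier of 110.1 kcal/mol in electronic energy above the minimum at the reactant end of the path at ωB97M-V/def2-TZVP//B3LYP-D3(BJ)/def2-SVP in the gas phase. For the step as a whole it gives a reaction energy of 79.7 kcal/mol in electronic energy between the minima at the two ends of the path at ωB97M-V/def2-TZVP//B3LYP-D3(BJ)/def2-SVP in the gas phase.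

The guesses can now be taken one at a time. On the breaking bond, the blind forecast of 1.45 Å for C3-H3 at the transition state came out 0.06 Å too short, which counts as a hit. On the forming bond, the forecast of 1.10 Å for O4-H3 came out 0.19 Å too short. On the position of the saddle point along the path, the blind forecast that the transition state would be late does not hold: this is a central transition state. On the height of the climb, the blind forecast of 85.0 kcal/mol for the barrier in electronic energy above the minimum at the reactant end of the path at ωB97M-V/def2-TZVP//B3LYP-D3(BJ)/def2-SVP in the gas phase came out 25.1 kcal/mol too low.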